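A: In `C[C:6](=[CH2:7])[O:9][CH2:3]/[CH:8]=[CH:4]/C(N)=O>>C[C:6]([CH2:7][C@@H:4](C(N)=O)[CH:8]=[CH2:3])=[O:9]`, which bonds have to be made and broken, and what barrier stands in the way of that change?

B: C7-C4 has to form, and O9-C3 has to break. As drawn, from left to right, this step is a Claisen-type [3,3]-sigmatropic rearrangement of an allyl vinyl or allyl aryl ether, sulfide or amine. Start with the reactant, an open chain. C6 carries a methyl group, the ether oxygen O9 and a double bond to the methylene end C7. O9 is joined to the methylene carbon C3, and C3 is joined to C8. C8 is double-bonded to C4, drawn trans, and C4 carries the primary amide group. The atoms that react run in one line through C7, C6, O9, C3, C8 and C4, with a double bond at each end of that line. C6-O9 rises to a double bond and C7-C6 drops to a single bond. On the other side, C3-C8 rises to a double bond and C8-C4 drops to a single bond. The product `[CH2:3]=[CH:8][C@@H:4]([CH2:7][C:6](C)=[O:9])C(N)=O` is a methyl ketone with the carbonyl at C6, and its new stereocentre C4 bears the amide group, a hydrogen, the methylene carbon C7 and a vinyl group made of C8 and C3.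

The two barriers are taken from the reactant at its lowest located minimum; one level serves throughout, B3LYP-D3(BJ)/def2-SVP in the gas phase, for geometries and harmonic frequencies too; in this class one molecule passes through the saddle point. The transition state computed for this step is a boat. Zero-point energy is what a molecule's vibrations keep at absolute zero; a barrier takes in its change from starting point to saddle point. In electronic energy the barrier is 28.5 kcal/mol, with zero-point energy 27.0 kcal/mol: this step's correction comes to -1.5 kcal/mol. 2,211 steps counted for the class: a median correction of -1.4 kcal/mol, four in five between -1.8 kcal/mol and -0.9 kcal/mol; this step's correction lies inside that range. Taking 1.4 kcal/mol off the electronic barrier of each of these steps gave the one with zero-point energy to within 0.5 kcal/mol in at least four cases in five: the margin to keep. On this step the rule predicts 27.1 kcal/mol, the calculation finds 27.0 kcal/mol, 0.1 kcal/mol away, inside the margin.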